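Start with what sits on the reacting atoms in the reaction as drawn: `C[S:6]C(F)(F)F.FC(F)(F)c1cccc([C:7](=[O:4])[O:3][OH:1])c1>>C[S@@:6](C(F)(F)F)=[O:1].FC(F)(F)c1cccc([C:7]([OH:4])=[O:3])c1`. The step drawn here, read from left to right, is an oxidation of a sulfide or thiophene at sulfur by a peracid.

In the sulfide, S6 is a divalent sulfur with two carbon neighbours: a methyl group on one side and a trifluoromethyl group on the other. The second molecule is a perbenzoic acid. Its benzene ring carries C7 at one position and another trifluoromethyl group meta to it. C7 holds O4 by a double bond and O3 by a single bond. O3 is joined to O1, and O1 carries H1. Read outward from the ring, the chain runs C7, O3, O1, H1, with O4 as a branch on C7. O1 is the outer oxygen of the peroxide link, and it is the atom that passes to S6.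

Two bonds form and two break. S6-O1 forms and O1-O3 breaks, which hands O1 from the peracid to the sulfur. H1 changes oxygens: O1-H1 breaks and H1-O4 forms. At C7 the two oxygens trade roles: O3-C7 rises to a double bond and C7-O4 drops to a single bond. The methyl group, both trifluoromethyl groups and the ring stay as drawn, and C7 stays bonded to its ring carbon.

New on one side is a sulfoxide: S6 now bears O1 beside its two carbon groups, and it is drawn with a defined configuration. New on the other side is a carboxylic acid on the ring, with the former H1 on O4 and O3 as the carbonyl oxygen.

Both barriers are electronic energies in the gas phase, counted from the separated molecules, on geometries from B3LYP-D3(BJ)/def2-SVP. Between B3LYP-D3(BJ)/def2-SVP and B3LYP-D3(BJ)/def2-TZVP this step's barrier moves by -0.2 kcal/mol: from 10.7 kcal/mol to 10.5 kcal/mol. The class's own record, 56 steps computed alike: a median move of +0.6 kcal/mol, eight of ten from -0.8 kcal/mol to +2.1 kcal/mol: this step lies inside that span. In eight of ten or more of these steps the class's median, added to the barrier at B3LYP-D3(BJ)/def2-SVP, gave the barrier at B3LYP-D3(BJ)/def2-TZVP to within 1.5 kcal/mol: on a next step of the class computed alike allow for that much. Held against this step: the sum, 11.3 kcal/mol, lies 0.8 kcal/mol from the barrier at B3LYP-D3(BJ)/def2-TZVP, 10.5 kcal/mol: inside the allowance.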